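The bonds to be made and broken are named here by the atom labels of the reaction `[CH3:6][OH:5].CCCC[C:1](C)=[O:7]>>[CH2:6]=[O:5].CCCC[C@H:1](C)[OH:7]`.

The step drawn here, read from left to right, is an uncatalysed transfer of two hydrogens from an alcohol to a carbonyl group.

The alcohol is methanol, `[CH3:6][OH:5]`: its carbon C6 bears three hydrogens, H6 among them, and its oxygen O5 bears H5. The carbonyl partner is the ketone `CCCC[C:1](C)=[O:7]`, whose C1 bears a methyl group and a butyl chain beside O7. H6 passes from C6 to C1: the H6-C6 bond breaks and the H6-C1 bond forms. H5 passes from O5 to O7: the O5-H5 bond breaks and the H5-O7 bond forms. C6-O5 rises to a double bond, and C1-O7 drops to a single bond. The products are formaldehyde, `C=O`, and the alcohol `CCCC[C@H:1](C)[OH:7]`, whose C1 bears four different substituents in the one configuration drawn.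

As its zero a barrier has the separated molecules; every structure stays as optimised in the gas phase; a solvent model changes the energy alone; all barriers rest on electronic energies from B3LYP-D3(BJ)/def2-SVP.

This step has a barrier of 26.7 kcal/mol in a conductor-like polarizable continuum model of acetonitrile and one of 25.8 kcal/mol in the SMD (solvation model based on density) continuum model of acetonitrile: the change of model shifts the barrier by -0.9 kcal/mol.

Across the 249 steps counted in this class, the same change of model shifts the barrier by -0.8 kcal/mol in the median, and by -1.0 kcal/mol to -0.5 kcal/mol in eight of ten; this step, itself counted, lies within that span.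

Where a further step of this class comes in, the barrier in the SMD model of acetonitrile is estimated as the one in the conductor-like model of acetonitrile less 0.8 kcal/mol; the margin that goes with the estimate is 0.3 kcal/mol, the farthest that the span runs from its median; what the margin covers is the shift's spread among the counted steps, not a model's error.

On the present step 26.7 kcal/mol less 0.8 kcal/mol comes out at 25.9 kcal/mol; the barrier computed in the SMD model of acetonitrile is 25.8 kcal/mol, so that 0.1 kcal/mol lies between the two, inside the margin; the barrier in the conductor-like model of acetonitrile, left as it is, lies 0.9 kcal/mol from the value computed in the SMD model of acetonitrile. On the same geometries the more reliable ωB97M-V/def2-TZVP puts this step's gas-phase barrier 8.8 kcal/mol higher than B3LYP-D3(BJ)/def2-SVP does.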